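The bonds to be made and broken in `CO[C:4]([CH-:8][N+:1](C)=[CH2:5])=[C:7](C)[CH3:9]>>CO/[C:4](=[CH:8]/[N:1](C)[CH3:5])[C:7](C)=[CH2:9]` are H9-C5, which forms, and H9-C9, which breaks. The step drawn here, read from left to right, is a [1,6] shift of hydrogen from a methyl group, cis to the dipole on the far carbon of the vinyl group, to the methylene end of a vinyl azomethine ylide, giving an N-methyl-1-aminodiene.

The reactant is a neutral molecule that carries two formal charges, a plus on N1 and a minus on C8. C5 is a methylene carbon, double-bonded to N1 on this side, and it holds two hydrogens. C9 is one of the two methyl groups on C7, and H9 is one of its three hydrogens. C4 carries a methoxy group and is the other end of the carbon-carbon double bond at C7. On the product side the former H9 is bonded to C5, which has become a methyl group on N1, and C9 has become a methylene end with two hydrogens. N1-C5 drops to a single bond. C9-C7 rises to a double bond. C7-C4 drops to a single bond. C4-C8 rises to a double bond. The product carries no formal charge: N1 is a neutral amine nitrogen with two methyl groups, and C8 is a vinyl carbon with one hydrogen. Its two double bonds, C9-C7 and C4-C8, form a diene linked through C7-C4. The C4-C8 double bond is drawn with N1 cis to C7 and trans to the methoxy group.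

Energies, geometries and harmonic frequencies alike come from B3LYP-D3(BJ)/def2-SVP, gas phase; both reaction energies are differences between the reactant and the product, each at its lowest located minimum, product side less reactant side; in this class one molecule becomes another; 298.15 K, every species an ideal gas at 1 atm; the entropy term means minus the temperature times the entropy of the product side less that of the reactant side, so lost entropy shows as a plus. The correction of this step is +0.9 kcal/mol: its reaction energy is -17.3 kcal/mol in electronic energy and -16.4 kcal/mol in free energy. By itself the entropy term is +0.5 kcal/mol: no molecule is gained or lost, so almost none of the free motion becomes vibration, or vibration free motion; zero-point energy and thermal enthalpy make up the other +0.4 kcal/mol of the correction. Over all 17,607 computed steps in which one molecule becomes another, whatever their class, none larger than 26 non-hydrogen atoms, the corrections centre on a median of +0.1 kcal/mol, with four in five between -1.6 kcal/mol and +3.1 kcal/mol; for any such step of a class not counted here the rule by the count of molecules lets the electronic reaction energy stand as the estimate; margin 3.0 kcal/mol. In this class by itself 127 steps are counted: a median correction of +1.4 kcal/mol, with four in five from +0.3 kcal/mol to +2.5 kcal/mol; this step's own correction lies inside that range. The reaction energy in free energy of a further step of this class is estimated as its electronic reaction energy plus 1.4 kcal/mol, the margin being 1.1 kcal/mol (how far that range reaches from its median: at least four in five of the counted steps stay within that margin); such a margin covers the correction alone and says nothing of how accurate either reaction energy is; 1.1 kcal/mol on a median correction of 1.4 kcal/mol: more than half: what the class adds for a further step is the direction of the correction more than a number. Worked on this step, the rule by the count of molecules keeps -17.3 kcal/mol; the calculation has -16.4 kcal/mol; the two lie 0.9 kcal/mol apart, inside the count's margin of 3.0 kcal/mol. The class's rule, worked likewise: -17.3 kcal/mol plus 1.4 kcal/mol gives -15.9 kcal/mol, and that lies 0.5 kcal/mol from the computed -16.4 kcal/mol, inside the class's margin of 1.1 kcal/mol; the nearer estimate is the class's.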